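Which groups sit on or next to the reacting atoms in `CC(C)[C:2](=[O:3])[SiH3:7]>>CC(C)[C:2][O:3][SiH3:7]`? As drawn, from left to right, this step is a 1,2-shift of silicon from carbon to oxygen in an acylsilane.

What surrounds C2 on the left-hand side? C2 is a carbonyl carbon and bears no hydrogen. Its three neighbours are O3, joined by a double bond, Si7, joined by a single bond, and the methine carbon of an isopropyl group. That methine carbon carries one hydrogen and two methyl groups, and it is the atom next to the reacting centre on the carbon side.

What surrounds the other two reacting atoms? Si7 bears three hydrogens, and C2 is its fourth neighbour. O3 has C2 as its sole partner. The drawing shows no formal charge on any atom and no ring anywhere in the molecule.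

Which bonds change, and between which atoms? All the changes lie among C2, O3 and Si7. Si7-C2 breaks. Si7-O3 forms. C2-O3 drops to a single bond. The three hydrogens on silicon and the whole isopropyl group take no part in these changes, and no hydrogen moves.

What is new on the right-hand side? The new connection is the chain C2-O3-Si7, with silicon on oxygen. O3 now bears two single bonds. C2 now bears two neighbours, O3 and the methine carbon, and still no hydrogen. The drawing again shows no formal charge.

Gas phase, electronic energies, barriers from the reactant at its lowest located minimum; the geometries come from B3LYP-D3(BJ)/def2-SVP.

-3.5 kcal/mol: by so much this step's barrier moves from B3LYP-D3(BJ)/def2-SVP, 37.4 kcal/mol, to B3LYP-D3(BJ)/def2-TZVP, 33.9 kcal/mol.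

In its class, 77 steps computed alike, the same change comes to -3.6 kcal/mol in the median and to between -4.1 kcal/mol and -3.2 kcal/mol in eight of ten: this step lies inside that span.

Add the class's median to a barrier at B3LYP-D3(BJ)/def2-SVP: in eight of ten or more of these steps the sum lay within 0.5 kcal/mol of the barrier at B3LYP-D3(BJ)/def2-TZVP; on a next step of the class allow for as much.

For this step too the sum came within the allowance: 33.8 kcal/mol, 0.1 kcal/mol from its barrier at B3LYP-D3(BJ)/def2-TZVP; taken as it is, the barrier at B3LYP-D3(BJ)/def2-SVP misses that at B3LYP-D3(BJ)/def2-TZVP by 3.5 kcal/mol; this step is one of the 77 steps counted.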